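I start with what is drawn: `C[C:7](=[CH2:5])[O:1][CH2:4]/[CH:3]=[CH:9]/Cl`. C7 carries a methyl group and sits between the methylene end C5 and O1. O1 is bonded to C4. C9 carries the chlorine and is joined to C3 by a double bond drawn trans. The product is `C[C:7]([CH2:5][C@H:9](Cl)[CH:3]=[CH2:4])=[O:1]`. I commit to the bookkeeping. C5-C9 forms. O1-C4 breaks. C7-O1 rises to a double bond, and so does C4-C3. C5-C7 drops to a single bond, and so does C3-C9. The reacting atoms make a ring of six atoms at the saddle point, a chair.

How high is the climb? The forecaster reasoned that the methyl group on C7 should ease the barrier somewhat. It thought that the chlorine on C9 would change the barrier only slightly. For the reaction energy, the forecaster reasoned that trading a carbon-oxygen single bond and a carbon-carbon double bond for a carbonyl and a carbon-carbon single bond should drive the step strongly. The forecaster expected the move of chlorine to a saturated carbon to trim that gain.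

Now I need a convention: unless something else is named, an energy here is an electronic energy at ωB97M-V/def2-TZVP on geometries from B3LYP-D3(BJ)/def2-SVP in the gas phase, and a barrier is counted from the reactant at its lowest located minimum. The calculation finds a 33.8 kcal/mol barrier in electronic energy above the reactant at its lowest located minimum at ωB97M-V/def2-TZVP//B3LYP-D3(BJ)/def2-SVP in the gas phase. On the height of the climb, the blind forecast of 27.0 kcal/mol for the barrier in electronic energy above the reactant at its lowest located minimum at ωB97M-V/def2-TZVP//B3LYP-D3(BJ)/def2-SVP in the gas phase was 6.8 kcal/mol too low. The blind forecast of -19.0 kcal/mol for the reaction energy in electronic energy between the separate, relaxed molecules of the two sides at ωB97M-V/def2-TZVP//B3LYP-D3(BJ)/def2-SVP in the gas phase was 1.1 kcal/mol too high, which counts as a hit.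

Next I change the kind of energy. Zero-point energy is the vibrational energy that a molecule keeps even in its lowest vibrational state. Including it, I get a 32.5 kcal/mol barrier in electronic energy with zero-point energy above the reactant at its lowest located minimum at ωB97M-V/def2-TZVP//B3LYP-D3(BJ)/def2-SVP in the gas phase. The enthalpy step: going from electronic energy to enthalpy at B3LYP-D3(BJ)/def2-SVP in the gas phase lowers the barrier, counted from the reactant at its lowest located minimum, by 1.8 kcal/mol. With the thermal terms complete, the same saddle point stands for a 33.5 kcal/mol barrier in free energy (harmonic, 1 atm) above the reactant at its lowest located minimum at ωB97M-V/def2-TZVP//B3LYP-D3(BJ)/def2-SVP in the gas phase. Treating the low modes differently leaves a 33.2 kcal/mol barrier in free energy (low modes after Grimme, 1 atm) above the reactant at its lowest located minimum at ωB97M-V/def2-TZVP//B3LYP-D3(BJ)/def2-SVP in the gas phase. Changing the standard state yields a 33.5 kcal/mol barrier in free energy (harmonic, 1 M) above the reactant at its lowest located minimum at ωB97M-V/def2-TZVP//B3LYP-D3(BJ)/def2-SVP in the gas phase.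

Then the level of theory. Keeping the structures of the saddle point and of the minima on both sides as B3LYP-D3(BJ)/def2-SVP gave them, the barrier in electronic energy above the reactant at its lowest located minimum in the gas phase is 28.5 kcal/mol at B3LYP-D3(BJ)/def2-SVP, 33.2 kcal/mol at M06-2X/6-311+G(d,p), 31.3 kcal/mol at PBE0-D3(BJ)/def2-SVP, 34.2 kcal/mol at ωB97X-D/def2-TZVP and 33.8 kcal/mol at ωB97M-V/def2-TZVP. As one shift among them, set against B3LYP-D3(BJ)/def2-SVP, ωB97X-D/def2-TZVP//B3LYP-D3(BJ)/def2-SVP raises the barrier, counted from the reactant at its lowest located minimum, by 5.8 kcal/mol, both in electronic energy in the gas phase.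

The medium comes at the end. For toluene, going from the gas phase to the SMD (solvation model based on density) continuum model of toluene at B3LYP-D3(BJ)/def2-SVP, in electronic energy, moves the barrier, counted from the reactant at its lowest located minimum, by 0.8 kcal/mol, which counts as about the same. For acetonitrile, going from the gas phase to the SMD (solvation model based on density) continuum model of acetonitrile at B3LYP-D3(BJ)/def2-SVP, in electronic energy, lowers the barrier, counted from the reactant at its lowest located minimum, by 1.4 kcal/mol.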